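`[CH:8]#[N+:9][NH-:4].C[C:3](C)=[CH:5]C#N>>C[C:3]1(C)[CH:8]=[N:9][NH:4][C@@H:5]1C#N`

`[CH:8]#[N+:9][NH-:4].C[C:3](C)=[CH:5]C=O>>C[C:3]1(C)[CH:8]=[N:9][NH:4][C@H:5]1C=O`

One class holds both reactions shown: taken from left to right as drawn, either one is a 1,3-dipolar cycloaddition of a nitrile imine to an alkene.

Both reactions start from one and the same nitrile imine, a chain of C8, N9 and N4 with a positive formal charge on N9 and a negative one on N4, and both change the same bonds. The other molecule on the left-hand side is in each case an open-chain alkene with the double bond C3-C5 and two methyl groups on C3. The right-hand side is a single molecule, a five-membered ring of C3, C8, N9, N4 and C5. Two bonds are new there: C8-C3 and N4-C5. C8-N9 is a triple bond on the left and a double bond on the right, C3-C5 drops to a single bond, and the formal charges are gone. The one group that is changed stands on C5: a cyano group in the cyano member, a formyl group in the formyl member. On each side it sits directly on C5, an atom whose bonds change.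

The structures of reactants and products were optimised once, at B3LYP-D3(BJ)/def2-SVP, and their harmonic frequencies come from that level too; right-hand side less left-hand side, taken between the separate, relaxed molecules of the two sides: that is either member's reaction energy; the level B3LYP-D3(BJ)/def2-SVP and the gas phase are common to the four reaction energies; a difference of 1.0 kcal/mol or less is too close to call; above that, the lower reaction energy is the more negative or less positive one; in the zero-point-corrected energy each molecule's electronic energy is raised by the zero-point energy of its harmonic vibrations.

For the reaction energy in electronic energy the calculation returns -53.5 kcal/mol for the cyano member and -55.4 kcal/mol for the formyl member: the formyl member is lower in reaction energy by 1.9 kcal/mol.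

In the zero-point-corrected energy the cyano member shows a reaction energy of -47.6 kcal/mol, the formyl member one of -49.5 kcal/mol; the difference comes to 1.9 kcal/mol, and the lower value belongs to the formyl member.

The difference, the formyl member's reaction energy less the cyano member's, is itself a reaction energy: that of a formal exchange, the formyl member's reaction run forwards and the cyano member's run backwards.

The cyano member's reaction energy shifts by +5.9 kcal/mol between electronic energy and the zero-point-corrected energy; the formyl member's shifts by +5.9 kcal/mol: the difference stays at -1.9 kcal/mol, the same to the tenth.

Within the class (149 counted pairs from 178 reactions), a reaction energy shifts by 5.7 kcal/mol in the median, a difference by 0.3 kcal/mol (sizes only); eight in ten differences change by 0.5 kcal/mol at most; for the 101 pairs that can be ranked in electronic energy, the ranking in the zero-point-corrected energy is the same in 97, reversed in none and too close to call in 4; that count includes this pair.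

For one more pair from the class, carry the difference in electronic energy over unchanged; eight times out of ten the difference in the zero-point-corrected energy lies within 0.5 kcal/mol of that; the ranking is kept in 97 of 101 ranked pairs; single reaction energies are shifted at least twice as much, 5.7 kcal/mol against 0.3 kcal/mol in the median; what is measured is the change of the kind of energy, not the error of the harmonic treatment.

In this pair the difference is the same to the tenth at both settings, within the rule's 0.5 kcal/mol; the formyl member stays the lower member, in electronic energy and in the zero-point-corrected energy.

How often such an estimate holds was counted on some computed cases of the class; for further cases it may hold less often.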